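As drawn, the first reaction is `[H]/N=[C:10](/C)[NH2:9].N/[CH:1]=[CH:3]\O>>[H]/N=[C:10](/C)[C@H:1](N)[C@H:3](O)[NH2:9]`, and the second reaction is `C[CH:8]=[O:11].[H]/N=C\[C:7](C)=[CH2:13]>>[H]/N=C\[CH:7](C)[CH2:13]/[O+:11]=[C-:8]/C`.

Which has the higher barrier, the transfer of an amino group from acetamidine onto an aminoenol or the shift of the aldehyde hydrogen of acetaldehyde onto an unsaturated imine, and does the gap between them keep its size on the way from electronic energy to free energy?

Start with the molecules of the first reaction. One is acetamidine. Its central carbon, C10, bears a methyl group, an imine nitrogen with its hydrogen, and an amino group whose nitrogen is N9. The other is an alkene of two carbons with a different group on each end. C1 bears an amino group, C3 bears a hydroxyl group, and each of these carbons also carries one hydrogen.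

Now the bonds of that step. C10-C1 forms, joining the amidine carbon to the alkene carbon with the amino group. N9-C3 forms, joining the amino nitrogen of the amidine to the alkene carbon with the hydroxyl group. C10-N9 breaks, and N9 is then found on C3. C3-C1 drops to a single bond. At the transition state the reacting atoms C10, N9, C3 and C1 form a ring of four atoms.

The product of the first reaction is an open chain of four carbons. C10 keeps its methyl group and its imine nitrogen with the hydrogen, and it is now bonded to C1. C1 bears its amino group and one hydrogen. C3 bears the hydroxyl group, N9 with its hydrogens, and one hydrogen of its own. Both C1 and C3 are drawn with a defined configuration, and the amidine unit has become a plain imine.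

The second reaction starts from acetaldehyde and an unsaturated imine. In acetaldehyde, C8 bears a methyl group, the aldehyde hydrogen H8 and a double bond to O11. The imine has a nitrogen with one hydrogen, doubly bonded to a carbon that also carries one hydrogen. That carbon is joined to C7, and C7 bears a methyl group and a double bond to the methylene end C13.

Here too the drawing names its bonds. C7-H8 forms, placing the aldehyde hydrogen on the branched alkene carbon. O11-C13 forms, tying the aldehyde oxygen to the methylene end. C8-H8 breaks. C7-C13 drops to a single bond. At the transition state the reacting atoms C7, H8, C8, O11 and C13 form a ring of five atoms.

The product of the second reaction is an open chain that carries formal charges. C7 now bears the former H8, its methyl group, the imine carbon and C13. C13 is bonded to O11, O11 carries a formal positive charge, and C8 carries a formal negative one. C8 is left with its methyl group and no hydrogen. The imine end is drawn just as it was in the reactant.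

Side by side, the drawings share a plan of change. In each, two new bonds form, one bond breaks, and the carbon-carbon double bond of an alkene ends as a single bond. Each also carries an imine nitrogen with its hydrogen through the step untouched. They part in much else. The ring at the transition state has four atoms in the first reaction and five in the second. What travels in the first reaction is an amino nitrogen, passed from carbon to carbon, and what travels in the second reaction is a hydrogen. The oxygen of the first reaction sits in a hydroxyl group that keeps its bonds, whereas the oxygen of the second reaction takes on a new bond to carbon. The product of the second reaction bears formal charges, and the product of the first reaction bears none.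

Counting the atoms at the ends of the changing bonds, one or more of the bonds that form or break in the second reaction end at a hydrogen atom, in the first reaction none does; both start from two molecules and end as one; the two are paired because their electronic barriers lie within 5.0 kcal/mol, their heavy atoms within three, they share no molecule and are not of one class.

The level is ωB97M-V/def2-TZVP on geometries from B3LYP-D3(BJ)/def2-SVP in the gas phase throughout; each barrier is counted from the separated molecules. A frequency calculation at B3LYP-D3(BJ)/def2-SVP gives the zero-point and thermal terms; the temperature is 298.15 K.

The barrier of the first reaction, kind by kind, in kcal/mol: 48.7 (electronic energy), 49.6 (with zero-point energy), 48.2 (enthalpy), 63.1 (free energy, harmonic, 1 atm), 61.4 (free energy, low modes after Grimme, 1 M).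

The second reaction's barrier in kcal/mol: electronic energy 53.4; with zero-point energy 53.1; enthalpy 52.4; free energy (harmonic, 1 atm) 65.1; free energy (low modes after Grimme, 1 M) 63.5.

Moving the standard state from 1 atm to 1 M lowers both free-energy barriers by 1.9 kcal/mol at 298.15 K (RT ln 24.46): in each reaction two molecules become one saddle point. What is left of the last step once the standard state is set aside, +0.2 in the first reaction and +0.3 kcal/mol in the second, is the low modes' treatment after Grimme.

The second reaction's barrier is the higher in both: by 4.7 kcal/mol in electronic energy and by 2.1 kcal/mol in free energy (low modes after Grimme, 1 M), a gap narrower by 2.6 kcal/mol. Zero-point energy gives +1.2, the step to enthalpy -0.7, the step to free energy +2.2 and the last step -0.1 kcal/mol to the first reaction's barrier less the second's; a plus raises the first reaction's barrier against the second's. The largest of the four parts is that of the step to free energy; that step leads in 42 of every 100 pairs of this kind (a hydrogen at the changing bonds in one reaction alone; both from two molecules to one) chosen as this one is, computed alike, in which one step leads at all; the step to free energy and the step to enthalpy pull against each other. From enthalpy to free energy (harmonic, 1 atm) the first reaction's barrier shifts by +14.9 and the second reaction's by +12.7 kcal/mol; 2.2 kcal/mol lies between the two steps, and the higher one is the first reaction's. Of the first reaction's step of +14.9 kcal/mol from enthalpy to free energy (harmonic, 1 atm), translation gives +10.8, rotation +5.9, the vibrations -1.8 kcal/mol. The second reaction: translation +10.7, rotation +5.4, vibrations -3.4 kcal/mol: together the step of +12.7 kcal/mol from enthalpy to free energy (harmonic, 1 atm). The gap between the two steps comes from the vibrations, 1.6 kcal/mol, and, the same way, from the motion of whole molecules (translation and rotation), 0.6 kcal/mol; the larger of the two differences comes from the vibrations in 17 of 100 pairs of this kind in which this step leads. As in 67 of 100 pairs of this kind, the reaction with a hydrogen among the atoms whose bonds form or break has the lower zero-point step; this share is counted over all pairs of the kind, and asks only which zero-point step is the lower.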